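The sulfur atoms in `C1CC1[S-:6].C[S:3][S:4]c1ccccn1>>C[S:3][S:6]C1CC1.c1ccc([S-:4])nc1` carry three different groups. S6 sits on a carbon of the cyclopropane ring and bears the formal negative charge. In the neutral disulfide, S3 carries a methyl group and S4 is bonded to a pyridine ring, at the ring carbon next to the ring nitrogen. Comparing the two sides of the arrow, S6-S3 forms and S3-S4 breaks; S3 keeps its methyl group, and the formal negative charge moves from S6 to S4. The step drawn here, read from left to right, is a thiol-disulfide exchange, in which a thiolate attacks one sulfur of a disulfide and the other sulfur leaves as a thiolate. This calculation treats one thiolate anion and one disulfide in a continuum model of the solvent, with no explicit solvent molecule and with no thiol or added base.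

Two questions stay open at this point. How high is the saddle point between the two sides, and does that height stay one number when the kind of energy changes? Where does the path end relative to its start?

For the height, unless the sentence names something else, read every energy as electronic energy at ωB97M-V/def2-TZVP on geometries from B3LYP-D3(BJ)/ma-def2-SVP (with p functions on hydrogen) in a conductor-like polarizable continuum model of water and every barrier as measured from the separated molecules; the geometries were optimised in that medium too. Bare electronic energy gives the step a 4.0 kcal/mol barrier in electronic energy above the separated molecules at ωB97M-V/def2-TZVP//B3LYP-D3(BJ)/ma-def2-SVP (with p functions on hydrogen) in a conductor-like polarizable continuum model of water. Zero-point energy is the first term to bring in. With it, the step has a 4.3 kcal/mol barrier in electronic energy with zero-point energy above the separated molecules at ωB97M-V/def2-TZVP//B3LYP-D3(BJ)/ma-def2-SVP (with p functions on hydrogen) in a conductor-like polarizable continuum model of water. Going from electronic energy to electronic energy with zero-point energy at B3LYP-D3(BJ)/ma-def2-SVP (with p functions on hydrogen) in a conductor-like polarizable continuum model of water moves the barrier, counted from the separated molecules, by 0.3 kcal/mol: the two values count as about the same.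

The enthalpy of activation is the enthalpy of the saddle point minus that of the separated molecules, which includes the zero-point energy, the thermal energy of vibrations, rotations and translations, and the pressure-volume work. Enthalpy assigns the step a 4.5 kcal/mol barrier in enthalpy above the separated molecules at ωB97M-V/def2-TZVP//B3LYP-D3(BJ)/ma-def2-SVP (with p functions on hydrogen) in a conductor-like polarizable continuum model of water. Going from electronic energy to enthalpy at B3LYP-D3(BJ)/ma-def2-SVP (with p functions on hydrogen) in a conductor-like polarizable continuum model of water moves the barrier, counted from the separated molecules, by 0.5 kcal/mol: the two values count as about the same.

Free energy comes next, taken to begin with in the harmonic treatment. In that form the calculation places on the step a 15.2 kcal/mol barrier in free energy (harmonic, 1 atm) above the separated molecules at ωB97M-V/def2-TZVP//B3LYP-D3(BJ)/ma-def2-SVP (with p functions on hydrogen) in a conductor-like polarizable continuum model of water. Going from electronic energy to free energy (harmonic, 1 atm) at B3LYP-D3(BJ)/ma-def2-SVP (with p functions on hydrogen) in a conductor-like polarizable continuum model of water raises the barrier, counted from the separated molecules, by 11.2 kcal/mol. The treatment of the low modes is the next choice. With low modes after Grimme, the step carries a 16.8 kcal/mol barrier in free energy (low modes after Grimme, 1 atm) above the separated molecules at ωB97M-V/def2-TZVP//B3LYP-D3(BJ)/ma-def2-SVP (with p functions on hydrogen) in a conductor-like polarizable continuum model of water. The last choice is the standard state. Changing it gives a 13.3 kcal/mol barrier in free energy (harmonic, 1 M) above the separated molecules at ωB97M-V/def2-TZVP//B3LYP-D3(BJ)/ma-def2-SVP (with p functions on hydrogen) in a conductor-like polarizable continuum model of water and, with low modes after Grimme, a 14.9 kcal/mol barrier in free energy (low modes after Grimme, 1 M) above the separated molecules at ωB97M-V/def2-TZVP//B3LYP-D3(BJ)/ma-def2-SVP (with p functions on hydrogen) in a conductor-like polarizable continuum model of water.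

The other open point is the end of the path. The path closes with a reaction energy of -10.9 kcal/mol in electronic energy between the minima at the two ends of the path at B3LYP-D3(BJ)/ma-def2-SVP (with p functions on hydrogen) in a conductor-like polarizable continuum model of water. The step shows a reaction energy of -11.7 kcal/mol in electronic energy between the minima at the two ends of the path at ωB97M-V/def2-TZVP//B3LYP-D3(BJ)/ma-def2-SVP (with p functions on hydrogen) in a conductor-like polarizable continuum model of water.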